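`[CH2:5]=[N+:8]=[N-:9].CCOC(=O)C[C:7]#[CH:1]>>CCOC(=O)C[C:7]1=[CH:1][N:9]=[N:8][CH2:5]1`

`C[CH:5]=[N+:8]=[N-:9].CCOC(=O)C[C:7]#[CH:1]>>CCOC(=O)C[C:7]1=[CH:1][N:9]=[N:8][C@@H:5]1C`

Each of the two reactions drawn here, read from left to right, is a 1,3-dipolar cycloaddition of a diazo compound to an alkyne.

The alkyne is the same in both reactions: C1, the outer carbon of the triple bond, carries a hydrogen, and C7, the inner carbon, carries a methylene that leads to an ethyl ester. The diazo part is built alike in both as well, a chain of C5, N8 and N9, with a positive charge drawn on N8 and a negative charge on N9. The bond changes are also shared. Two bonds form: C5-C7 and N9-C1. No bond breaks. C5-N8 drops to a single bond, and C7-C1 is a triple bond in the alkyne and a double bond in the product. In the hydrogen member the diazo compound is diazomethane, with two hydrogens on C5. In the methyl member it is diazoethane, where a methyl group takes the place of one of those hydrogens. That one change sits directly on C5, an atom that gains a bond. Each product is a five-membered ring of C5, C7, C1, N9 and N8, with double bonds between C7 and C1 and between N9 and N8, and with the ester side chain on C7. In the methyl member's product, C5 is a stereocentre, drawn as one configuration.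

Which barrier is the lower is said only for gaps over 1.0 kcal/mol; electronic energy and the gas phase apply to every barrier here; no structure is optimised anew for either level: the geometries are those of B3LYP-D3(BJ)/def2-SVP; either member's barrier starts from the separated molecules.

At M06-2X/def2-TZVP the calculation gives 17.3 kcal/mol for the hydrogen member and 16.4 kcal/mol for the methyl member: the two lie 0.9 kcal/mol apart, too close to call.

The barriers at ωB97M-V/def2-TZVP are 16.0 kcal/mol for the hydrogen member and 14.7 kcal/mol for the methyl member: the methyl member has the lower barrier, by 1.3 kcal/mol.

Between M06-2X/def2-TZVP and ωB97M-V/def2-TZVP the two barriers move by -1.3 kcal/mol (the hydrogen member) and -1.7 kcal/mol (the methyl member); with its sign, as the methyl member's barrier less the hydrogen member's, the gap reads -0.9 kcal/mol and then -1.3 kcal/mol: a move of 0.4 kcal/mol.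

Among 329 counted pairs that 315 reactions of the class form, a gap moves by 0.2 kcal/mol in the median where a barrier moves by 1.7 kcal/mol (sizes alone), and by 0.5 kcal/mol or less in eight pairs of ten; among the 252 pairs with a called gap at M06-2X/def2-TZVP the order is the same at ωB97M-V/def2-TZVP for 239, the other way round for none and too close to call for 13; this pair is one of those counted.

Turning to a further pair of the class, the gap at ωB97M-V/def2-TZVP is usually found within 0.5 kcal/mol of the gap at M06-2X/def2-TZVP; the barriers themselves move at least twice as far: 1.7 kcal/mol in the median against 0.2 kcal/mol; none of these numbers says how accurate either level is.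

Worked on this pair: a move of 0.4 kcal/mol, within the allowance of 0.5 kcal/mol; too close to call at M06-2X/def2-TZVP, the pair's order is called at ωB97M-V/def2-TZVP: the methyl member has the lower barrier.

How often such an estimate holds was counted on some computed cases of the class; for further cases it may hold less often.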